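`[N-:9]=[N+:2]=[O:3].CCO[CH:8]=[C:6](C)C>>CCO[C@H:8]1[O:3][N:2]=[N:9][C:6]1(C)C`

`[N-:9]=[N+:2]=[O:3].COC(OC)[CH:8]=[C:6](C)C>>COC(OC)[C@H:8]1[O:3][N:2]=[N:9][C:6]1(C)C`

Read from left to right, both reactions drawn here are of one class: each is a 1,3-dipolar cycloaddition of nitrous oxide to an alkene.

In both reactions the same three-atom reagent, nitrous oxide, is drawn as a chain: terminal nitrogen N9, central nitrogen N2 and oxygen O3, with a formal negative charge on N9 and a formal positive charge on N2. The working end of the alkene stays the same too: C6 carries two methyl groups and is double-bonded to C8, and C8 carries one hydrogen. In the ethoxy member and in the dimethoxymethyl member alike, the chain adds across that double bond. Two bonds form, O3-C8 and N9-C6. Nothing drawn breaks outright. C8-C6 drops to a single bond, and O3-N2 drops to a single bond. The one thing changed is the group on C8. In the ethoxy member it is an ethoxy group, whose oxygen is bonded straight to C8. In the dimethoxymethyl member it is a dimethoxymethyl group, whose carbon, holding two methoxy groups and a hydrogen, is bonded to C8. Either way the group stands on an atom that gains a bond. Each product is a ring of five atoms, C8, O3, N2, N9 and C6, with a double bond between N2 and N9.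

Both members' barriers are counted from the separated molecules; each structure is optimised at B3LYP-D3(BJ)/def2-SVP, and the harmonic frequencies are computed on it at the same level; a gap is called only where it is larger than 1.0 kcal/mol; the barriers are given at B3LYP-D3(BJ)/def2-SVP, in the gas phase, all of them; the free energies are for 298.15 K, each molecule taken as an ideal gas at 1 atm; from two separated molecules a barrier in free energy also counts the free motion that is lost when the two move as one at the saddle point, which the electronic energy leaves out.

The barriers in electronic energy are 19.8 kcal/mol for the ethoxy member and 23.2 kcal/mol for the dimethoxymethyl member; the gap is 3.4 kcal/mol, and the lower barrier is the ethoxy member's.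

In free energy the barrier is 32.2 kcal/mol for the ethoxy member and 36.7 kcal/mol for the dimethoxymethyl member, a gap of 4.5 kcal/mol with the ethoxy member as the lower.

The change from electronic energy to free energy moves the ethoxy member's barrier by +12.4 kcal/mol and the dimethoxymethyl member's by +13.5 kcal/mol; the dimethoxymethyl member's barrier less the ethoxy member's makes a gap of +3.4 kcal/mol before the change and of +4.5 kcal/mol after, a move of 1.1 kcal/mol.

Across 214 counted pairs of 201 reactions in this class, the median size of a barrier's move is 12.1 kcal/mol, that of a gap's move 0.3 kcal/mol; 0.7 kcal/mol or less is the move of eight gaps in ten; among the 120 pairs with a called gap in electronic energy the order is the same in free energy for 103, the other way round for none and too close to call for 17; this pair is among those counted.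

If a further pair of this class is in question, the gap in free energy is usually found within 0.7 kcal/mol of the gap in electronic energy; a barrier by itself moves by 12.1 kcal/mol in the median, at least twice as far as a gap (0.3 kcal/mol); how true the harmonic treatment is lies outside these numbers.

Here the gap moves by 1.1 kcal/mol, which is beyond the allowance of 0.7 kcal/mol; the order of the two holds, with the ethoxy member the lower in electronic energy as in free energy.

How often such an estimate holds was counted on some computed cases of the class; for further cases it may hold less often.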